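I have one step in front of me: `c1cc(ccc1CNC(c1n(nc([C@H](F)C(F)(F)F)[c:4]1[Cl:8])C)=O)C(C)(C)C.[O-:9][c:6]1ccc(F)cc1>>n1(C)c([c:4](c(n1)[C@@H](C(F)(F)F)F)[O:9][c:6]1ccc(cc1)F)C(=O)NCc1ccc(cc1)C(C)(C)C.[Cl-:8]`. The forecaster thought C4 would be the most electron-rich position of the pyrazole. It reasoned that the ring would be poorly suited to accept negative charge. What happens here is an attack by an anion on a halogen-bearing aromatic carbon.

I read the structures next. The substrate's ring has five atoms. C4 bears the chlorine. O9 is the phenoxide oxygen. C4-O9 forms and C4-Cl8 breaks.

Now back to the forecast. The forecaster reasoned that only the neighbours of C4 could help. It thought the carboxamide could take up ring charge through its carbonyl. It judged that the fluorinated ethyl group would withdraw inductively and offer no comparable sink. The forecaster expected no real anionic adduct and a single concerted displacement.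

Then the height. The forecaster reasoned that in the gas phase the phenoxide would begin strongly bound to the amide hydrogen. It reasoned that reaching C4 would cost part of that binding and would disturb the ring. It judged the phenoxide to be a fairly weak nucleophile, and it thought the para fluorine would weaken it slightly. The forecaster inferred a figure for the barrier from these costs.

Then the lengths. The forecaster reasoned that attack would be uphill and the nucleophile weak, so the carbon-oxygen bond should be late in its formation at the transition state. It argued that a concerted displacement would need chloride to begin leaving before the ring took on the full charge, so the carbon-chlorine bond should be stretched there.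

That is the forecast. I turn to the calculation and fix the setting: counting starts at the complex of both partners, in gas-phase electronic energy. A neural network potential named OrbMol v2 gave both geometries and energies.

I want the height now. The computation finds a barrier of 28.9 kcal/mol. The blind guess of 30.0 kcal/mol for the barrier came out 1.1 kcal/mol too high. I also note a -18.9 kcal/mol reaction energy between the minima at either end, the products staying together as one complex. The barrier starts from one conformer and arrangement of the partners, and a lower one may exist.

Now the bonds. GFN2-xTB gave both the charges and the Wiberg bond orders. The saddle point carries a C4-O9 bond order of 0.45 at the saddle point, a C4-Cl8 bond order of 0.87 and a C6-O9 bond order of 1.17.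

I take the new bond. The optimised saddle point shows C4-O9 at 1.79 Å in the transition structure, and the product has C4-O9 of length 1.36 Å at the path's product end. The blind guess of 1.80 Å for C4-O9 in the transition structure lay 0.01 Å too long.

I take the bond that breaks. The reactant side has C4-Cl8 of length 1.71 Å at the path's reactant end, and the saddle point has C4-Cl8 of length 1.81 Å in the transition structure. The guess of 2.10 Å for C4-Cl8 proved 0.29 Å too long. The potential approximates ωB97M-V/def2-TZVPD. To match DFT on steps of this kind, the energy of the saddle point was lowered by three tenths of a kcal/mol. The drawing leaves out a hydrogen bond from a hydrogen on nitrogen of the substrate to O9, present at the start.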